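The two partners are `CC1(/[CH:7]=[N:1]/C)CO1` and `O=[CH2:3]`, and the product is `CC1([CH2:7][N:1](C)[CH:3]=O)CO1`. In the first partner C7 is doubly bonded to N1. N1 carries a methyl group. C7 carries one hydrogen and is joined to a quaternary carbon that bears a methyl group and is part of a three-membered ring with one oxygen. In the second partner C3 is a carbonyl carbon with two hydrogens, one of them H3.

Which bonds must change? C7-H3 forms and N1-C3 forms, while C3-H3 breaks. C7-N1 drops to a single bond. The carbonyl group on C3 is kept, and C3 ends up on the nitrogen. At the transition state the reacting atoms C7, N1, C3 and H3 make up a ring of four atoms.

What would one expect from the structures alone? The forecaster pictured the nitrogen lone pair attacking the carbonyl carbon while the hydrogen migrates as a hydride-like unit onto the imine carbon. The forecaster reasoned that the hydrogen would have to pass through a bridging arrangement inside a small ring, and that the bond to nitrogen would have to form through a poorly aligned geometry, so the barrier should be high. It reasoned that the nitrogen would reach toward the carbonyl carbon at the outset, and that the hydrogen would move only afterwards. Within the hydrogen transfer the old bond to hydrogen was expected to stretch before the new one is made. From this sequence the forecaster concluded that the transition state should lie midway, and that the path should show two recognisable stages around it.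

Two conventions are needed for the walk along the path: unless something else is named, an energy here is an electronic energy at B3LYP-D3(BJ)/def2-SVP in the gas phase, and a barrier is counted from the complex of the two partners. Likewise, by bond order is meant the Wiberg bond order in the IAO basis, by charge the IAO charge.

Where do the four ring atoms stand near the reactant end? In the calculation, at 5% of the stretch of the path in which the bonds change the electronic energy at B3LYP-D3(BJ)/def2-SVP in the gas phase is 21.9 kcal/mol above the complex of the two partners, with C7-H3 at 2.04 Å (bond order 0.02), N1-C3 at 2.15 Å (0.14), C3-H3 at 1.13 Å (0.87).

How high is the top? The path passes over a barrier in electronic energy above the complex of the two partners at B3LYP-D3(BJ)/def2-SVP in the gas phase that comes to 49.1 kcal/mol. A second energy on the same geometry yields a barrier in electronic energy above the complex of the two partners at ωB97M-V/def2-TZVP//B3LYP-D3(BJ)/def2-SVP in the gas phase that comes to 50.4 kcal/mol. On the height: the blind forecast of 35.0 kcal/mol for the barrier in electronic energy above the complex of the two partners at B3LYP-D3(BJ)/def2-SVP in the gas phase lies 14.1 kcal/mol under the calculated value.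

Where on the path does that top lie? The computed profile shows that the transition state lies at 37% of the stretch of the path in which the bonds change. The blind forecast that the transition state would be central does not hold: judged by how far the bond changes have come, the transition state is early.

Do the bonds change jointly or in turn? For the breaking bond and the bond to nitrogen, along the path C3-H3 and N1-C3 change together. The midpoints of the three changes can be set side by side: C3-H3 is half changed at 39% of the stretch of the path in which the bonds change, C7-H3 is half changed at 42% of that stretch, and N1-C3 is half changed at 44% of that stretch. Turning to the two bonds of H3, the blind forecast that C3-H3 would change before C7-H3 along the path stays open: the calculation does not settle it. As to the form of the path as a whole, the forecast that the path would run in two stages does not hold: the path has a single stage.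

What remains to look at is the product end, where the former H3 sits on C7 and C3 on N1: at 98% of the stretch of the path in which the bonds change the electronic energy at B3LYP-D3(BJ)/def2-SVP in the gas phase is 13.8 kcal/mol below the complex of the two partners, with C7-H3 at 1.11 Å (bond order 0.92), N1-C3 at 1.42 Å (1.04), C3-H3 at 2.14 Å (0.01).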